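`C[Se@:7](=[O:6])[C:4](C)(CCC(F)(F)F)[CH3:9]>>C[Se:7][OH:6].C[C:4](CCC(F)(F)F)=[CH2:9]`

`CC(=O)CC[C:4](C)([CH3:9])[Se@@:7](C)=[O:6]>>CC(=O)CC[C:4](C)=[CH2:9].C[Se:7][OH:6]`

Read from left to right, both reactions drawn here are of one class: each is a selenoxide syn elimination.

The single change between the two structures stands at the end of a side chain: the trifluoromethyl member carries a trifluoromethyl group there, and the acetyl member carries an acetyl group. In both, the reactant is a methyl selenoxide whose selenium, Se7, bears a methyl group, the oxygen O6 and the tertiary carbon C4. C4 in turn carries a plain methyl group, the methyl carbon C9 with its hydrogen H9, and a chain of two methylene groups that ends in the changed group. The changed group sits on no atom that gains or loses a bond, and on no neighbour of one: the two methylene groups lie between it and C4. In both reactions, H9 passes from C9 to O6: H9-O6 forms, H9-C9 breaks and C4-Se7 breaks in the same step. C9-C4 rises to a double bond, and Se7-O6 drops to a single bond. Each reaction gives two products. One is the same small selenium compound, in which Se7 holds its methyl group and a hydroxyl group made of O6 and the former H9. The other is an alkene with C9 as its terminal methylene, and it keeps the member's trifluoromethyl or acetyl group on its chain.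

The level and the medium stay the same throughout: B3LYP-D3(BJ)/def2-SVP, in the gas phase; no lower barrier is named where the two lie within 1.0 kcal/mol; both kinds of energy rest on the geometries computed at B3LYP-D3(BJ)/def2-SVP, and the harmonic frequencies are computed there too; both members' barriers are counted from the reactant at its lowest located minimum; 298.15 K and 1 atm, ideal gas, are the conditions of the free energies.

The barriers in electronic energy are 18.1 kcal/mol for the trifluoromethyl member and 19.2 kcal/mol for the acetyl member: the two lie 1.1 kcal/mol apart, and the trifluoromethyl member has the lower barrier.

The trifluoromethyl member's barrier stands at 14.0 kcal/mol and the acetyl member's at 15.5 kcal/mol in free energy, a gap of 1.5 kcal/mol with the trifluoromethyl member as the lower.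

The barriers move by -4.1 kcal/mol for the trifluoromethyl member and by -3.7 kcal/mol for the acetyl member between electronic energy and free energy; taken as the acetyl member's barrier less the trifluoromethyl member's, the gap is +1.1 kcal/mol in electronic energy and +1.5 kcal/mol in free energy, a move of 0.4 kcal/mol.

For the 76 pairs counted in this class, which 74 reactions make up, barriers move by 3.9 kcal/mol in the median, gaps by 0.4 kcal/mol, each taken without its sign; in eight of ten pairs the gap moves by 0.9 kcal/mol at most; of the 50 pairs with a called gap in electronic energy the order is the same in free energy for 40, the other way round for 1 and too close to call for 9; the class's count takes in this pair too.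

With a further pair of the class in view, the gap in free energy is usually found within 0.9 kcal/mol of the gap in electronic energy; a single barrier is another matter: its median move, 3.9 kcal/mol, is at least twice the gap's, 0.4 kcal/mol; what is counted is what the change of the kind of energy does to a pair's gap, not the error of the harmonic treatment.

With 0.4 kcal/mol, the move of this pair's gap lies within the allowance of 0.9 kcal/mol; the pair's order holds: the trifluoromethyl member has the lower barrier in electronic energy and in free energy.

How often such an estimate holds was counted on some computed cases of the class; for further cases it may hold less often.

Outside that comparison, on the same geometries, the more reliable ωB97M-V/def2-TZVP gives electronic barriers of 25.7 kcal/mol for the trifluoromethyl member and 28.1 kcal/mol for the acetyl member.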